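The ring of atoms in which the bonds change is read from the reaction `CC(=O)O/[CH:5]=[CH:9]\[O:8][CH2:2][C:3]#[CH:6]>>CC(=O)O[C@H:5]([CH:6]=[C:3]=[CH2:2])[CH:9]=[O:8]`: at the saddle point it holds six atoms, C5, C9, O8, C2, C3 and C6, in that sequence around the ring.

The step drawn here, read from left to right, is a propargyl Claisen-type [3,3]-sigmatropic rearrangement to an allene.

What is the molecule on the left? It is an open chain built on the double bond C5-C9. C5 carries an acetoxy group and one hydrogen. C9 carries one hydrogen and the ether oxygen O8. The two oxygen substituents are drawn cis across that double bond. O8 links C9 to the methylene carbon C2, and C2 is joined to C3, the inner carbon of a terminal alkyne. The outer alkyne carbon, C6, bears one hydrogen.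

What is the molecule on the right? It is again an open chain, now an aldehyde, with C9 as the carbonyl carbon and O8 as its oxygen. C5 is bonded to four different substituents: the acetoxy group, one hydrogen, C9 and C6. It is drawn with one defined configuration. C6, C3 and C2 make up the allene, with C2 as its methylene end and C6 as the end that is attached to C5.

Which bonds are made and lost between these two structures? C5-C6 forms, joining the carbon that bears the acetoxy group to the alkyne end. O8-C2 breaks, and this cuts the ether link. The drawn bonds of the chain shift with them. C9-O8 rises to a double bond, and C5-C9 drops to a single bond. C2-C3 rises to a double bond, and C3-C6, drawn triple on the left, is drawn double on the right.

What does the step bear at its reacting atoms? The acetoxy group on C5 is the one substituent on the ring atoms apart from hydrogen, and it stays on C5 from left to right. Its oxygen is bonded to C5 and to the acetyl carbonyl carbon. C2 bears two hydrogens, and C6 and C9 bear one each. C3 bears none.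

How far a bond has come means the share that it has made of its change in Wiberg bond order between the path's two ends; energies are electronic, at B3LYP-D3(BJ)/def2-SVP, in the gas phase, counted from the minimum at the reactant end of the path. 27.1 kcal/mol up to the saddle point, -22.5 kcal/mol from end to end of the path. The saddle point has C5-C6 at 2.28 Å (bond order 0.28) and O8-C2 at 1.88 Å (bond order 0.46).

There the two forming and breaking bonds have come 40% of their way on the mean; in its class, 206 steps computed alike, the median is 39% and eight of ten lie between 35% and 40%: this step lies at the upper edge of that span, within a point of its end. Halved at the median of their reaction energies, -23.6 kcal/mol, these steps show a median of 38% at the saddle points of the more downhill half and of 40% in the other half: in this class the bonds have come less far at the saddle points of the more downhill steps; this step is of the less downhill half. Over 167 classes computed alike the classes' saddle points lie at a median of 26% in the most downhill third of the classes, by their median reaction energies (-107.9 kcal/mol to -35.0 kcal/mol), of 39% in the middle third and of 51% in the third at the uphill end (-7.8 kcal/mol to +38.4 kcal/mol); this step's class, at -23.6 kcal/mol, stands in the middle third; for related steps textbooks know this direction, the more downhill the earlier the saddle point, as the Hammond postulate. On a next step of this step's class allow for 4 points to either side of the class's median: eight of ten or more of its steps lie within that; less far the more downhill that next step is.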